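On seeing `C[C:8](=[O:5])[C:3](C(F)F)=[C:1]=[O:9].C[C:6]#[C:4]C>>C[c:8]1[o:5][c:6](C)[c:4](C)[c:1](=[O:9])[c:3]1C(F)F`, the forecaster thought the two ends of the chain from O5 through C8 and C3 to C1 very different. The step drawn here, read from left to right, is a [4+2] cycloaddition of an alpha-oxoketene with an alkyne to a 4H-pyran-4-one. Partner A is `C[C:8](=[O:5])[C:3](=[C:1]=[O:9])C(F)F`, which bears C1, C3, O5, C8 and O9, and partner B is `C[C:6]#[C:4]C`, which bears C4 and C6. Two bonds form, O5-C6 and C1-C4. The drawn product holds a six-membered ring. The difluoromethyl group stands on C3, and methyl groups stand on C8, C4 and C6. O9 stays on C1.

The forecaster reasoned that C1, a ketene carbon at one end of the chain, should invite attack from the pi system of the alkyne. It judged that C1-C4 should be the more advanced of the two forming bonds. The forecaster thought O5 a poor nucleophile toward an alkyne carbon, and it expected O5-C6 to lag. The carbon-carbon distance was expected to be shorter than the carbon-oxygen distance at the transition state. The forecaster assumed that the difluoromethyl group would help the bond at C1 to form. The two methyl groups on the alkyne were expected to make it a better donor. The forecaster reasoned that a strongly downhill step with a planar, pre-organised chain should have a transition state resembling the separated partners more than the ring. It expected an early transition state with long forming bonds. The forecaster guessed a figure for each forming distance, and it guessed a figure for the barrier above the complex of the two partners.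

How far apart are the reacting atoms at the saddle point? The optimised structure has C1-C4 measuring 1.85 Å at the transition state. The forecast of 2.12 Å for C1-C4 was 0.27 Å too long. The second forming bond appears with O5-C6 measuring 2.44 Å. The forecast of 2.48 Å for O5-C6 was 0.04 Å too long, which counts as a hit. For scale, the path ends with C1-C4 measuring 1.48 Å at the product end of the path and O5-C6 measuring 1.37 Å.

The next question concerns bonding along the path, and here bond orders are Wiberg bond orders in the IAO basis and charges are IAO charges, at B3LYP-D3(BJ)/def2-SVP. The saddle point carries a bond order of 0.48 for C1-C4 at the transition state and a bond order of 0.08 for O5-C6. How far have these two bonds come? C1-C4 has covered 46% of the way to its product bond order, while O5-C6 has covered 8% of the way to its product bond order. On average the two forming bonds stand at 27% of their change in bond order. The blind forecast that the transition state would be early holds: the transition state is early. In the computed structure the path also has a synchronicity of 0.29 at the transition state, and along the path O5-C6 lags behind C1-C4. Along the path the bonds change in one stage. Within the chain, the saddle point shows a bond order of 1.69 for O5-C8 at the transition state, a bond order of 1.13 for C8-C3 and a bond order of 1.39 for C3-C1. Between the partners, charge has moved: partner A has taken up 0.35 e of charge at the transition state, and partner B has given up 0.35 e of charge at the transition state.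

That leaves the energies, and their convention needs stating: unless something else is named, an energy here is an electronic energy at ωB97M-V/def2-TZVP on geometries from B3LYP-D3(BJ)/def2-SVP in the gas phase, and a barrier is counted from the complex of the two partners. What does it cost to bring each partner into its saddle-point shape? The electronic distortion energy of partner A at B3LYP-D3(BJ)/def2-SVP in the gas phase, 28.0 kcal/mol, is larger than that of partner B, 10.3 kcal/mol. The partners then meet with an electronic interaction energy of -26.6 kcal/mol between the two distorted partners at the transition state at B3LYP-D3(BJ)/def2-SVP in the gas phase. The 28.0 kcal/mol of electronic energy to distort partner A, the 10.3 kcal/mol of electronic energy to distort partner B and the electronic interaction energy of -26.6 kcal/mol between them add up to the barrier of 11.7 kcal/mol in electronic energy above the separated molecules at B3LYP-D3(BJ)/def2-SVP in the gas phase. Across the whole step the calculation arrives at a reaction energy in electronic energy between the minima at the two ends of the path at ωB97M-V/def2-TZVP//B3LYP-D3(BJ)/def2-SVP in the gas phase that comes to -54.3 kcal/mol. How high is the climb itself? The answer is a 22.9 kcal/mol barrier in electronic energy above the complex of the two partners at ωB97M-V/def2-TZVP//B3LYP-D3(BJ)/def2-SVP in the gas phase. The blind forecast of 18.0 kcal/mol for the barrier in electronic energy above the complex of the two partners at ωB97M-V/def2-TZVP//B3LYP-D3(BJ)/def2-SVP in the gas phase was 4.9 kcal/mol too low.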